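The forecaster's first thought on seeing `C[N:5]([CH:9]=O)[NH:8]O` was that this would be a fragmentation through four centres. It pictured H8 handed from N8 to C9 inside a small ring of atoms. The forecaster reasoned that a hydrogen in such a ring could not sit on the line between the atom that gives it and the atom that takes it, and it reasoned that N5-C9 would have to lengthen a good deal before the lone pair on N5 could build the new double bond to N8. From this the forecaster expected a costly step. It thought the cost would be eased somewhat by the lone pair on N5 pushing density toward N8, and it thought the carbonyl oxygen would help C9 take up H8 as something like a hydride. The forecaster also argued that the hydroxyl group on N8 should weaken the bond from N8 to H8. For the geometry, the forecaster expected the hydrogen to be roughly in the middle of its transfer, with C9-H8 stretched beyond an ordinary bond of its kind. It expected N5-C9 to be long but to retain some bonding. The forecaster concluded that the transition state should be central.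

Now my own reading of the drawn structures, for reference. The labelled reaction is `C[N:5]([CH:9]=O)[NH:8]O>>C/[N:5]=[N:8]/O.O=[CH2:9]`. In the reactant N5 carries a methyl group, the formyl carbon C9 and N8. N8 carries a hydroxyl group and H8. On the product side there are two molecules, `C/[N:5]=[N:8]/O` and `[CH2:9]=O`. Between the two pictures C9-H8 forms, N8-H8 breaks, N5-C9 breaks, and N5-N8 rises to a double bond. The reacting atoms H8, N8, N5 and C9 form a ring of four atoms at the transition state.

Geometry of that ring next. The calculation gives lengths of 1.27 Å for C9-H8 and 1.52 Å for N8-H8 and 1.71 Å for N5-C9 at the transition state.

A note on definitions, so that I do not mix things up when I reread this: the bond orders are of Wiberg's kind, in the IAO basis and the charges are IAO charges, at B3LYP-D3(BJ)/def2-SVP on the data set's geometries. For the bonds of the ring the calculation gives a C9-H8 bond order of 0.54 at the transition state, an N8-H8 bond order of 0.30 and an N5-C9 bond order of 0.63. The bond between the two nitrogens shows an N5-N8 bond order of 1.13. On how much each has changed: C9-H8 has made 59% of its change in bond order, N8-H8 has made 67% of its change in bond order, and N5-C9 has made 48% of its change in bond order. As an overall figure, on average the three forming and breaking bonds stand at 58% of their change in bond order. For the charges in the ring the calculation gives a charge of 0.13 e on H8 and a charge of 0.17 e on C9. The two nitrogens carry a charge of 0.08 e on N8 and a charge of -0.27 e on N5.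

Then the energies. Convention for these notes: the level is B3LYP-D3/TZVP in the gas phase and the energies are given in electronic energy, unless something else is named; a barrier is counted from the reactant as the data set optimised it on its own. The RGD1 data set reports no path followed from this saddle point at a DFT level; it assigned the saddle point to this reaction with a trained classifier; the energies, at B3LYP-D3/TZVP, are the set's own, and the bond orders and charges are ours, at B3LYP-D3(BJ)/def2-SVP on the set's geometries. For the forward step the calculation gives a barrier of 82.8 kcal/mol in electronic energy at B3LYP-D3/TZVP in the gas phase (above the reactant as the data set optimised it on its own). Between the two sides it gives a reaction energy in electronic energy at B3LYP-D3/TZVP in the gas phase (between the molecules of the two sides, each as the data set optimised it on its own) that comes to 22.5 kcal/mol. For the back reaction it gives a 60.3 kcal/mol reverse barrier in electronic energy at B3LYP-D3/TZVP in the gas phase (above the separate products, each as the data set optimised it on its own).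

Verdicts, item by item. On the barrier: the blind forecast of 49.0 kcal/mol for the barrier in electronic energy at B3LYP-D3/TZVP in the gas phase (above the reactant as the data set optimised it on its own) came out 33.8 kcal/mol too low. On the forming bond: the blind forecast of 1.48 Å for C9-H8 at the transition state came out 0.21 Å too long. On the breaking heavy-atom bond: the forecast of 1.88 Å for N5-C9 came out 0.17 Å too long. On the position of the saddle point: the blind forecast that the transition state would be central holds: the saddle point is central.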